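The question is this: which bonds change in the step `N(C[CH:4]=[CH2:3])(c1c(cc(c([c:8]1)Nc1cc(n2ncc(C#N)c2n1)NC1COC1)F)C)C(C)=O>>[c:8]12c(N(C[C@H:4]2[CH2:3])C(C)=O)c(C)cc(F)c1Nc1cc(NC2COC2)n2c(n1)c(cn2)C#N`, and how high is its barrier?

C4-C8 has to be made, and no bond is drawn as broken. C3-C4, the double bond of the allyl group, falls to a single bond. As drawn, the step is a closure of a five-membered ring by an aryl radical on an allyl group.

C8 is the benzene ring carbon that carries the unpaired electron in the reactant. It stands between two ring carbons: one bears the nitrogen with the acetyl and allyl groups, and the other bears the amino nitrogen that links to the fused heterocycle. The methyl group and the fluorine stand on ring carbons that are not next to C8. C4 is the inner alkene carbon, joined to the methylene group on the acetylated nitrogen, and C3 is the terminal alkene carbon. In the product, C4 lies in the new ring and bears C3 outside it, as a methylene group with the unpaired electron.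

How far apart are C4 and C8 in the transition state, and what has happened to C3-C4 there? The reactant has C3-C4 measuring 1.32 Å at the start of the path. The transition state shows C4-C8 measuring 2.30 Å in the transition structure and C3-C4 at 1.34 Å at the saddle point. The closed ring has C4-C8 of length 1.52 Å in the path's last minimum and C3-C4 at 1.48 Å in the path's last minimum.

What is the barrier, and what is the energy balance of the step? The origin of both energies and geometries is OrbMol v2, a neural network potential. For the energies, numbers mean gas-phase electronic energy, measured from the path's first minimum. The computation finds a 4.7 kcal/mol barrier for this closure. The balance of the step is a reaction energy of -30.6 kcal/mol between the two end minima. The path started from one initial conformer. The potential approximates ωB97M-V/def2-TZVPD.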